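Across `CC(C)[S@:9](=[O:4])[S:2][CH2:8]C(C)(C)C>>CC(C)[S:9][OH:4].CC(C)(C)[CH:8]=[S:2]` the bonds to settle are these: H8-O4 forms, while H8-C8 and S2-S9 break. On the board, C8-S2 rises to a double bond and S9-O4 drops to a single bond. So H8 travels from C8 to O4, and the one molecule splits into two, with the isopropyl group staying on S9 and the tert-butyl group staying on C8. The step drawn here, read from left to right, is a syn elimination of a thiosulfinate over five centres, giving a thiocarbonyl compound and a sulfenic acid. At the transition state H8, O4, S9, S2 and C8 form a ring of five atoms.

Now let us put our questions on the board. How high does that saddle point stand? From where do we count it? What happens to the number when we keep the geometries and change the method for the energy? And what does a surrounding continuum do to it?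

We need a convention before we write any energy down. Here the level is ωB97M-V/def2-TZVP//B3LYP-D3(BJ)/def2-SVP in the gas phase, energies are told in electronic energy and a barrier is measured from the reactant at its lowest located minimum, save where something else is named. On that convention we arrive at a barrier of 27.8 kcal/mol in electronic energy above the reactant at its lowest located minimum at ωB97M-V/def2-TZVP//B3LYP-D3(BJ)/def2-SVP in the gas phase.

Now the zero. One molecule goes in, so there are no partners to separate, and the reactant's lowest minimum is one possible start. The minimum at the reactant end of the path is another. Counting from that second start, we write down a barrier of 27.8 kcal/mol in electronic energy above the minimum at the reactant end of the path at ωB97M-V/def2-TZVP//B3LYP-D3(BJ)/def2-SVP in the gas phase.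

Next we hold the geometries still and change the method. Side by side, on the geometries optimised at B3LYP-D3(BJ)/def2-SVP, the saddle point's and those of the minima on both sides, the barrier in electronic energy above the reactant at its lowest located minimum in the gas phase comes to 17.6 kcal/mol at B3LYP-D3(BJ)/def2-SVP, 25.8 kcal/mol at M06-2X/def2-TZVP, 20.3 kcal/mol at ωB97X-D/def2-SVP and 27.8 kcal/mol at ωB97M-V/def2-TZVP. We take the gaps one at a time. Going from B3LYP-D3(BJ)/def2-SVP to M06-2X/def2-TZVP//B3LYP-D3(BJ)/def2-SVP, in electronic energy in the gas phase, raises the barrier, counted from the reactant at its lowest located minimum, by 8.2 kcal/mol. In the same manner, going from B3LYP-D3(BJ)/def2-SVP to ωB97X-D/def2-SVP//B3LYP-D3(BJ)/def2-SVP, in electronic energy in the gas phase, raises the barrier, counted from the reactant at its lowest located minimum, by 2.7 kcal/mol.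

Last, we wrap the molecule in a continuum. The barrier, counted from the reactant at its lowest located minimum, rises by 1.1 kcal/mol on the way from the gas phase into a conductor-like polarizable continuum model of acetonitrile, at B3LYP-D3(BJ)/def2-SVP, in electronic energy. With the other model of that solvent, the barrier, counted from the reactant at its lowest located minimum, moves by 0.5 kcal/mol on the way from the gas phase into the SMD (solvation model based on density) continuum model of acetonitrile, at B3LYP-D3(BJ)/def2-SVP, in electronic energy: the two values count as about the same. Turning to the second solvent, the barrier, counted from the reactant at its lowest located minimum, moves by 0.6 kcal/mol on the way from the gas phase into a conductor-like polarizable continuum model of toluene, at B3LYP-D3(BJ)/def2-SVP, in electronic energy: the two values count as about the same. Finally, the barrier, counted from the reactant at its lowest located minimum, moves by 0.1 kcal/mol on the way from the gas phase into the SMD (solvation model based on density) continuum model of toluene, at B3LYP-D3(BJ)/def2-SVP, in electronic energy: the two values count as about the same.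

Where does the step lead? The path ends at a reaction energy of 10.5 kcal/mol in electronic energy between the minima at the two ends of the path at B3LYP-D3(BJ)/def2-SVP in the gas phase. We finish on a reaction energy of 17.9 kcal/mol in electronic energy between the minima at the two ends of the path at ωB97M-V/def2-TZVP//B3LYP-D3(BJ)/def2-SVP in the gas phase.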